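`c1ccc([N+:4](=[CH2:2])[O-:7])cc1.N#C[C:6]#[C:3]C#N`

Student: How far along its path does the saddle point of this step between a nitrone and an alkyne lie, and where does that stand among steps of its kind?

Tutor: Begin with the ring of atoms in which the bonds change: at the saddle point the reacting atoms C2, N4, O7, C3 and C6 form a ring of five atoms, and the reaction as drawn is `c1ccc([N+:4](=[CH2:2])[O-:7])cc1.N#C[C:6]#[C:3]C#N>>N#C[C:6]1=[C:3](C#N)[O:7][N:4](c2ccccc2)[CH2:2]1`.

As drawn, from left to right, this step is a 1,3-dipolar cycloaddition of a nitrone to an alkyne.

Let us take the molecules one at a time. The nitrone is `[CH2:2]=[N+:4]([O-:7])c1ccccc1`. Three of its atoms react, and they lie in a chain: C2, N4, O7. C2 is a methylene end, with two hydrogens and a double bond to N4. N4 carries the formal positive charge and also a phenyl group, the one substituent on this chain. O7 is a terminal oxygen with the formal negative charge.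

The alkyne is `N#C[C:6]#[C:3]C#N`. Its triple bond runs between C6 and C3. Each of these two carbons bears one cyano group and nothing else, and the carbon of that cyano group stands directly next to the reacting atom.

Now the changes, read off the two sides of the drawing. Two bonds form. C2-C6 is a new bond, joining the methylene end of the nitrone to one alkyne carbon. O7-C3 is a new bond, joining the oxygen to the other alkyne carbon. C2-N4 drops to a single bond. C6-C3 drops to a double bond. N4 and O7 stay joined to each other, and the two formal charges are gone from the drawing of the product.

The product is `N#C[C:6]1=[C:3](C#N)[O:7][N:4](c2ccccc2)[CH2:2]1`, a ring of five atoms with one double bond. Read round it from the oxygen: O7 is bound to N4, N4 to C2, C2 to C6, C6 to C3, and C3 back to O7. N4 keeps its phenyl group, C2 keeps its two hydrogens, and C6 and C3 each keep their cyano group on the ring double bond.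

How far a bond has come means the share that it has made of its change in Wiberg bond order between the path's two ends; energies are electronic, at B3LYP-D3(BJ)/def2-SVP, in the gas phase, counted from the complex of the two partners.

The barrier comes to 7.0 kcal/mol, the reaction energy to -42.4 kcal/mol.

The saddle point has C2-C6 at 2.23 Å (bond order 0.30) and O7-C3 at 2.09 Å (bond order 0.30).

There the two forming bonds have come 27% of their way on the mean; in its class, 223 steps computed alike, the median is 31% and eight of ten lie between 28% and 33%: this step lies at the lower edge of that span, within a point of its end.

Cut in two at their median reaction energy, -43.3 kcal/mol, these steps part so: the more downhill half has its saddle points at a median of 29%, the other half at 32%: in this class the bonds have come less far at the saddle points of the more downhill steps; this step is of the less downhill half.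

The 87 classes computed alike, cut in three by their median reaction energies: in the most downhill third (-107.9 kcal/mol to -31.5 kcal/mol) the classes' saddle points lie at a median of 27%, in the middle third at 39%, in the third at the uphill end (-9.5 kcal/mol to +39.7 kcal/mol) at 51%; this step's class, at -43.3 kcal/mol, is of the first third; for related steps textbooks know this direction, the more downhill the earlier the saddle point, as the Hammond postulate.

A next step of this step's class has 3 points to allow for around the class's median: eight of ten or more of its steps keep within that; less far the more downhill that next step is.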